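Two bonds have to be made in `[CH2:7]=[N+:2]=[N-:3].COC(=O)C[C:6]#[CH:4]>>COC(=O)C[C:6]1=[CH:4][CH2:7][N:2]=[N:3]1`: C7-C4 and N3-C6. As drawn, from left to right, this step is a 1,3-dipolar cycloaddition of a diazo compound to an alkyne. In `[CH2:7]=[N+:2]=[N-:3]`, C7 is the carbon, bonded to N2, and N3 is the terminal nitrogen. In `[CH:4]#[C:6]CC(=O)OC`, C4 is the alkyne carbon that carries hydrogen, and C6 is the alkyne carbon that carries the methylene group next to the ester group. Of the old bonds, C7-N2 drops to a single bond, and C4-C6 passes from triple to double. The atoms C7, N2, N3, C6 and C4 make up the five-membered ring of the product.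

The saddle point, where the reacting atoms form a ring of five atoms, and the minima on both sides were optimised at B3LYP-D3(BJ)/def2-SVP. Every other level in this discussion is a single point on those structures. How high is the barrier to closing this ring, and how far does the number differ from one level to another while the structures stay as they are?

For what follows, here the level is B3LYP-D3(BJ)/def2-SVP in the gas phase, energies are told in electronic energy and a barrier is measured from the separated molecules, save where something else is named. The geometry's own level yields a barrier that comes to 13.0 kcal/mol in electronic energy above the separated molecules at B3LYP-D3(BJ)/def2-SVP in the gas phase. The first single point gives a barrier that comes to 15.8 kcal/mol in electronic energy above the separated molecules at B3LYP/6-31G(d)//B3LYP-D3(BJ)/def2-SVP in the gas phase. The second brings a barrier that comes to 11.0 kcal/mol in electronic energy above the separated molecules at B3LYP-D3(BJ)/6-31G(d)//B3LYP-D3(BJ)/def2-SVP in the gas phase. A third single point yields a barrier that comes to 12.2 kcal/mol in electronic energy above the separated molecules at PBE0-D3(BJ)/def2-SVP//B3LYP-D3(BJ)/def2-SVP in the gas phase. The fourth gives a barrier that comes to 15.9 kcal/mol in electronic energy above the separated molecules at M06-2X/6-311+G(d,p)//B3LYP-D3(BJ)/def2-SVP in the gas phase. The remaining one comes to a barrier that comes to 16.5 kcal/mol in electronic energy above the separated molecules at ωB97X-D/6-311+G(d,p)//B3LYP-D3(BJ)/def2-SVP in the gas phase.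

What of the whole step, from the two reactants to `COC(=O)CC1=CCN=N1`? The geometry's own level assigns it a reaction energy of -57.9 kcal/mol in electronic energy between the separate, relaxed molecules of the two sides at B3LYP-D3(BJ)/def2-SVP in the gas phase. The single points, in the same sequence, start with a reaction energy of -57.4 kcal/mol in electronic energy between the separate, relaxed molecules of the two sides at B3LYP/6-31G(d)//B3LYP-D3(BJ)/def2-SVP in the gas phase. Next stands a reaction energy of -62.3 kcal/mol in electronic energy between the separate, relaxed molecules of the two sides at B3LYP-D3(BJ)/6-31G(d)//B3LYP-D3(BJ)/def2-SVP in the gas phase. Then comes a reaction energy of -66.9 kcal/mol in electronic energy between the separate, relaxed molecules of the two sides at PBE0-D3(BJ)/def2-SVP//B3LYP-D3(BJ)/def2-SVP in the gas phase. The calculation continues with a reaction energy of -57.5 kcal/mol in electronic energy between the separate, relaxed molecules of the two sides at M06-2X/6-311+G(d,p)//B3LYP-D3(BJ)/def2-SVP in the gas phase. The series closes with a reaction energy of -60.3 kcal/mol in electronic energy between the separate, relaxed molecules of the two sides at ωB97X-D/6-311+G(d,p)//B3LYP-D3(BJ)/def2-SVP in the gas phase.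

How large is each difference in the barrier, set against the level of the geometry? To begin, from B3LYP-D3(BJ)/def2-SVP to B3LYP/6-31G(d)//B3LYP-D3(BJ)/def2-SVP the barrier, counted from the separated molecules, rises by 2.8 kcal/mol; both barriers are in electronic energy in the gas phase. Next, from B3LYP-D3(BJ)/def2-SVP to B3LYP-D3(BJ)/6-31G(d)//B3LYP-D3(BJ)/def2-SVP the barrier, counted from the separated molecules, falls by 2.0 kcal/mol; both barriers are in electronic energy in the gas phase. For the third single point, from B3LYP-D3(BJ)/def2-SVP to PBE0-D3(BJ)/def2-SVP//B3LYP-D3(BJ)/def2-SVP the barrier, counted from the separated molecules, moves by 0.8 kcal/mol: the two values count as about the same; both barriers are in electronic energy in the gas phase. For the fourth, from B3LYP-D3(BJ)/def2-SVP to M06-2X/6-311+G(d,p)//B3LYP-D3(BJ)/def2-SVP the barrier, counted from the separated molecules, rises by 2.9 kcal/mol; both barriers are in electronic energy in the gas phase. Finally, from B3LYP-D3(BJ)/def2-SVP to ωB97X-D/6-311+G(d,p)//B3LYP-D3(BJ)/def2-SVP the barrier, counted from the separated molecules, rises by 3.5 kcal/mol; both barriers are in electronic energy in the gas phase.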